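What has to happen to the bonds in `FC(F)(F)[C:10]([CH:6]=[C:9]=[O:8])=[O:7].Fc1ccc([C:5]#[CH:2])cc1>>Fc1ccc(-[c:5]2[o:7][c:10](C(F)(F)F)[cH:6][c:9](=[O:8])[cH:2]2)cc1`?

Two bonds have to be made, O7-C5 and C9-C2, and every other bond that changes stays in place as a bond of another order. The step drawn here, read from left to right, is a [4+2] cycloaddition of an alpha-oxoketene with an alkyne to a 4H-pyran-4-one.

Take the two molecules in turn. The alpha-oxoketene, `[O:8]=[C:9]=[CH:6][C:10](=[O:7])C(F)(F)F`, is an open chain. A trifluoromethyl group stands on C10, and C10 carries the carbonyl oxygen O7 through a double bond. C10 is also joined by a single bond to C6, a carbon with one hydrogen. C6 is doubly bonded to C9, and C9 is doubly bonded to O8, and these three atoms make up the ketene end of the chain. Reading along it, O7, C10, C6 and C9 are four atoms with a double bond at each end and the single bond C10-C6 in the middle. The outer atoms of that unit are O7 and C9.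

The alkyne, `[CH:2]#[C:5]c1ccc(F)cc1`, has its triple bond between C5 and C2. C5 bears a benzene ring with a fluorine para to the alkyne, and C2 bears one hydrogen.

O7 attaches to C5, the carbon with the aryl ring, and C9 attaches to C2, the carbon with the hydrogen. Within the chain, O7-C10 drops to a single bond, C10-C6 rises to a double bond, and C6-C9 drops to a single bond. C5-C2 is a double bond in the product, `[O:8]=[c:9]1[cH:2][c:5](-c2ccc(F)cc2)[o:7][c:10](C(F)(F)F)[cH:6]1`. Its new ring has six atoms, O7, C10, C6, C9, C2 and C5: C5 now bears the aryl ring, C10 the trifluoromethyl group, C9 the carbonyl oxygen O8, and C2 and C6 one hydrogen each.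

Gas phase, electronic energies, barriers from the separated molecules; the geometries come from B3LYP-D3(BJ)/def2-SVP. This step's barrier is 6.2 kcal/mol at B3LYP-D3(BJ)/def2-SVP and 8.7 kcal/mol at B3LYP-D3(BJ)/def2-TZVP: it moves by +2.5 kcal/mol. The class's own record, 47 steps computed alike: a median move of +3.4 kcal/mol, eight of ten from +2.9 kcal/mol to +4.1 kcal/mol: this step lies under the lower end of that span. The barrier at B3LYP-D3(BJ)/def2-SVP with the class's median added came within 0.7 kcal/mol of the barrier at B3LYP-D3(BJ)/def2-TZVP in eight of ten or more of these steps: allow for as much on a next step of the class. For this step the sum is 9.6 kcal/mol and the barrier at B3LYP-D3(BJ)/def2-TZVP 8.7 kcal/mol: 0.9 kcal/mol apart, outside the allowance.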